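Both ends of the diene unit in `CC1(C)[CH:2]=[CH:4][CH:9]=[CH:8]1`, C2 and C8, carry one hydrogen each and are bonded to the same ring carbon, which bears two methyl groups. In `C[C:7](c1ccccc1)=[S:1]` the carbon C7 carries a methyl group and a phenyl ring and is double-bonded to the sulfur S1. The step as a whole is drawn as `CC1(C)[CH:2]=[CH:4][CH:9]=[CH:8]1.C[C:7](c1ccccc1)=[S:1]>>CC1(C)[C@@H:2]2[CH:4]=[CH:9][C@H:8]1[S:1][C@@:7]2(C)c1ccccc1`. The step drawn here, read from left to right, is a hetero-Diels-Alder reaction of a diene with a thiocarbonyl compound.

The five-membered ring of the diene holds C2, C4, C9 and C8 as a chain of four carbons, with double bonds at C2-C4 and C9-C8 and a single bond at C4-C9. Two bonds form: C2-C7 joins one end of that chain to the thiocarbonyl carbon, and C8-S1 joins the other end to sulfur. C2-C4 and C9-C8 each drop to a single bond, C4-C9 rises to a double bond, and C7-S1 drops to a single bond. The new bonds in `CC1(C)[C@H:8]2[CH:9]=[CH:4][C@@H:2]1[C@:7](C)(c1ccccc1)[S:1]2` close a ring through C2, C4, C9, C8, S1 and C7, and the dimethyl-bearing carbon bridges C2 and C8 across it. C2 and C8 each keep their hydrogen, C7 now bears methyl, phenyl, S1 and C2, and S1 links C7 to C8. As drawn, C2, C8 and C7 are stereocentres.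

Barriers from the separated molecules, in electronic energy, in the gas phase, on geometries optimised at B3LYP-D3(BJ)/def2-SVP. At B3LYP-D3(BJ)/def2-SVP this step's barrier is 8.6 kcal/mol, at B3LYP-D3(BJ)/def2-TZVP 13.2 kcal/mol: a move by +4.6 kcal/mol. The median move among 148 steps of its class computed alike is +3.6 kcal/mol; the middle eight tenths reach from +2.6 kcal/mol to +4.5 kcal/mol: this step lies over the upper end of that span. For a next step computed alike, put the B3LYP-D3(BJ)/def2-TZVP barrier at the B3LYP-D3(BJ)/def2-SVP barrier plus the class's median, allowance 1.0 kcal/mol: in eight of ten cases or more a counted step stayed within the allowance. By themselves this step's two barriers differ by 4.6 kcal/mol; the sum with the median, 12.2 kcal/mol, is 1.0 kcal/mol off, within the allowance; the allowance is the longer of the span's two sides from the median, so a step beyond the end nearer the median can still lie within the allowance. This step belongs to the 148 steps counted.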